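The drawn reaction is `C1([C@H:6]([S:3]/C(=N/N=C(\C)c2cc(c(Cl)cc2)Cl)N1)C)=O.[O:8][N:1]1C(=O)c2ccccc2C1=O>>c1cc(c(cc1/C(C)=N/N=C1/[S:3][C:6](C(N1)=O)C)Cl)Cl.c1c2c(ccc1)C(=O)[N:1]([OH:8])C2=O`. The substrate carries a five-membered ring that holds one sulfur, one nitrogen and a carbonyl group. In that ring C6 bears a methyl group and H6, and it stands between S3 and the carbonyl carbon. A ring carbon bonded to S3 carries a chain of two nitrogens, and that chain runs on to a carbon bearing a methyl group and a dichlorophenyl ring. In the phthalimide oxyl, O8 stands on N1, and N1 lies between two carbonyl groups attached to a benzene ring. In the products the former H6 sits on O8, and C6 has three neighbours: S3, the methyl carbon and the carbonyl carbon. C6-H6 breaks and H6-O8 forms.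

This is a hydrogen atom transfer to the phthalimide N-oxyl radical.

The forecaster was given the drawings, the bonds that change, the method and what was asked, but no number. The forecaster reasoned that C6-H6 would be unusually weak. It reasoned that a radical at C6 should draw stabilisation from the lone pairs of S3 and from the neighbouring carbonyl group. The forecaster judged H6-O8 to be relatively strong, and it expected the step to give off energy. The forecaster thought that polar effects would be mixed. S3 should suit an electrophilic oxyl, while the carbonyl group next to C6 should work somewhat against it. The forecaster expected a free energy barrier close to the electronic one, with stiffening soft modes offset by lost stretching zero-point energy. For the transition state, the forecaster reasoned that a nearly symmetric transfer would normally have a longer bond to carbon than to oxygen. It reasoned that the energy given off should shift the transition state earlier, so that C6-H6 should be only slightly the longer of the two.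

How high is the step? For what follows, gas-phase free energy (low modes treated after Grimme, 298 K, 1 atm) is meant, counted from the complex of the two partners. The origin of both energies and geometries is the neural network potential OrbMol v2. The potential stands in for ωB97M-V with def2-TZVPD. Every electronic energy includes a correction from a small network trained on related steps at the potential's target DFT level. The calculation gives the step an 18.3 kcal/mol barrier. The blind guess of 9.0 kcal/mol for the barrier came out 9.3 kcal/mol too low. The barrier is counted from one conformer and arrangement of the partners, and a lower one is not ruled out.

Across the whole step stands an energy change of -3.2 kcal/mol from one end of the path to the other, where the products remain together as one complex.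

The ring sulfur shows a C6-S3 distance of 1.82 Å in the path's first minimum, C6-S3 at 1.76 Å in the transition structure and C6-S3 at 1.71 Å at the path's end. On the phthalimide side stand N1-O8 at 1.25 Å at the reactant end of the path, N1-O8 at 1.32 Å in the transition state and N1-O8 at 1.36 Å at the end of the path.

Now the moving hydrogen. The reactant has C6-H6 measuring 1.09 Å at the path's start, and the saddle point has C6-H6 at 1.31 Å at the saddle point. The guess of 1.27 Å for C6-H6 turned out 0.04 Å too short. On the oxygen side, the product has H6-O8 of length 0.98 Å at the end of the path, and the saddle point shows an H6-O8 distance of 1.23 Å at the saddle point. The forecast of 1.25 Å for H6-O8 turned out 0.02 Å too long. The drawing leaves out a hydrogen bond from the former H6 to an imine nitrogen (two bonds from S3), present at the end. Thermal terms stem from the uncorrected potential.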